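`C[C:3]#[CH:9].C1CCC([S:7][OH:1])C1`

Let us write the one change on the board: the group on S7 is cyclopentyl in `OSC1CCCC1` and cyclopropyl in `OSC1CC1`, and everything else stays as it is. Both molecules meet the same partner, `C#CC`. We draw the cyclopentyl case with its labels: `C[C:3]#[CH:9].C1CCC([S:7][OH:1])C1>>C/[CH:3]=[CH:9]/[S@:7](C1CCCC1)=[O:1]`. Let us read it slowly. C3 carries the methyl group, C9 is the terminal carbon, and on the other side S7 holds the ring and O1, with H1 on O1. Going across the arrow, C3-H1 forms, C9-S7 forms and O1-H1 breaks, all in the same step. The varied group stands on S7 itself, on an atom that gains a bond.

That leaves us with three questions. How high is the barrier for each member? What happens at C9-S7, the new bond on the very atom that carries the group? And what about H1, which moves from O1 to C3?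

We agree on terms for the energies: unless the sentence names something else, read every energy as electronic energy at ωB97M-V/def2-TZVP on geometries from B3LYP-D3(BJ)/def2-SVP in the gas phase and every barrier as measured from the separated molecules. Now the barrier. In the calculation, going from the cyclopropyl member to the cyclopentyl member lowers the barrier in electronic energy above the separated molecules at ωB97M-V/def2-TZVP//B3LYP-D3(BJ)/def2-SVP in the gas phase by 2.0 kcal/mol, from 19.0 kcal/mol to 17.0 kcal/mol.

Next we turn to each member's transition state, and we fix our vocabulary: the charges are IAO charges and the bond orders are of Wiberg's kind, in the IAO basis, at B3LYP-D3(BJ)/def2-SVP. We begin at S7, with C9-S7, and then take C3-H1 and O1-H1 in turn, along with the charges on the reacting atoms. Side by side, the two members are about the same in the C3-H1 distance, the C9-S7 distance, the O1-H1 distance, the charge on C3, the charge on C9, the charge on S7, the charge on O1 and the charge on H1, all at the transition state.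

Now H1 in each member, the cyclopentyl one and then the cyclopropyl one. On the board we note that O1-H1 and C3-H1 are about equally far along at the transition state of the cyclopentyl member, and that at the transition state of the cyclopropyl member, O1-H1 and C3-H1 are about equally far along.

Where along the path do these saddle points stand? The transition state is early in both members.

What remains is the end of the step, `C/C=C/[S@@](=O)C1CCCC1` on the one side and `C/C=C/[S@@](=O)C1CC1` on the other. Setting the two ends beside each other, the reaction energy in electronic energy between the separate, relaxed molecules of the two sides at ωB97M-V/def2-TZVP//B3LYP-D3(BJ)/def2-SVP in the gas phase for the cyclopropyl member, -29.3 kcal/mol, is higher than that for the cyclopentyl member, -30.7 kcal/mol.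

One last pair of barriers goes on the board. The barrier in electronic energy above the separated molecules at B3LYP-D3(BJ)/def2-SVP in the gas phase for the cyclopropyl member, 11.8 kcal/mol, and that for the cyclopentyl member, 11.1 kcal/mol, are about the same.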